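Which bonds have to be made and which broken in `c1ccc([C:8]#[N+:2][CH2-:7])cc1.FC(F)(F)C[C:5]#[CH:9]>>FC(F)(F)C[C:5]1=[CH:9][C:8](c2ccccc2)=[N:2][CH2:7]1`? Two bonds form, C8-C9 and C7-C5, and none breaks. As drawn, from left to right, this step is a 1,3-dipolar cycloaddition of a nitrile ylide to an alkyne.

What are you looking at on the left? Take the ylide `[CH2-:7][N+:2]#[C:8]c1ccccc1` first and read it as a chain of three atoms, C8, N2 and C7. C8 carries a phenyl ring and is drawn with a triple bond to N2. N2 bears the formal positive charge. C7 is a methylene end with the formal negative charge. Now take the alkyne `[CH:9]#[C:5]CC(F)(F)F`. C9 is its terminal carbon, with one hydrogen, and C5 carries a trifluoroethyl group, whose methylene stands between C5 and the trifluoromethyl group.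

Which end meets which? The phenyl-bearing C8 meets the terminal C9, and the methylene end C7 meets C5, the alkyne carbon with the trifluoroethyl group.

And what is new in the product `FC(F)(F)C[C:5]1=[CH:9][C:8](c2ccccc2)=[N:2][CH2:7]1`? You now have a five-membered ring of C5, C9, C8, N2 and C7, and it carries no formal charges. C9-C5 is drawn as a double bond there, and a carbon-nitrogen double bond joins C8 and N2. C7 is a ring methylene between N2 and C5, C8 bears the phenyl ring, C9 its hydrogen, and C5 the trifluoroethyl group.

Geometries from B3LYP-D3(BJ)/def2-SVP; on them electronic energies in the gas phase, barriers from the separated molecules. 10.2 kcal/mol at B3LYP/def2-SVP, 4.6 kcal/mol at B3LYP-D3(BJ)/def2-SVP: this step's barrier moves by -5.6 kcal/mol between the two. The 143 steps of its class computed alike show -6.3 kcal/mol in the median for that change, eight of ten between -9.1 kcal/mol and -5.2 kcal/mol: this step lies inside that span. For a next step computed alike expect the barrier at B3LYP-D3(BJ)/def2-SVP within 2.8 kcal/mol of its barrier at B3LYP/def2-SVP plus the class's median: eight of ten or more of the counted steps lay inside. On this step itself the barrier at B3LYP/def2-SVP lies 5.6 kcal/mol from the one at B3LYP-D3(BJ)/def2-SVP; the median added brings it to 3.9 kcal/mol, 0.7 kcal/mol away: within the allowance. This step belongs to the 143 steps counted.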